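Start with what you can read off the drawing: `F[C:3]([CH:2]=[CH2:6])=[CH2:5].C[C:4](C)=[CH:7]C(=O)C(F)(F)F>>C[C:4]1(C)[CH2:5][C:3](F)=[CH:2][CH2:6][C@H:7]1C(=O)C(F)(F)F`. Fluorine sits on C3, one of the two inner carbons of `[CH2:6]=[CH:2][C:3](=[CH2:5])F`, and C2 next to it carries a hydrogen. C5 and C6 are the two methylene ends of that molecule. In `C[C:4](C)=[CH:7]C(=O)C(F)(F)F`, C4 carries two methyl groups, and C7 carries a hydrogen and the trifluoroacetyl group. Two bonds form, C6-C7 and C5-C4. C2-C3 rises to a double bond, while C6-C2, C3-C5 and C7-C4 each drop to a single bond. The product is drawn with a six-membered ring.

As drawn, from left to right, this step is a Diels-Alder reaction.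

The saddle point studied here is endo, with the trifluoroacetyl group as the reference group, and s-cis. How high is it, and what exactly do you mean when you say its height? Let us fix a convention: unless the sentence names something else, read every energy as electronic energy at ωB97M-V/def2-TZVP on geometries from B3LYP-D3(BJ)/def2-SVP in the gas phase and every barrier as measured from the separated molecules. On that footing the step has a barrier of 20.1 kcal/mol at ωB97M-V/def2-TZVP//B3LYP-D3(BJ)/def2-SVP in the gas phase, in electronic energy, above the separated molecules.

Now change the kind of energy, one move at a time. What comes with zero-point energy? The calculation gives a barrier of 21.9 kcal/mol at ωB97M-V/def2-TZVP//B3LYP-D3(BJ)/def2-SVP in the gas phase, in electronic energy with zero-point energy, above the separated molecules. And with enthalpy? Here you read a barrier of 21.0 kcal/mol at ωB97M-V/def2-TZVP//B3LYP-D3(BJ)/def2-SVP in the gas phase, in enthalpy, above the separated molecules. Free energy comes next, and the step shows a barrier of 36.2 kcal/mol at ωB97M-V/def2-TZVP//B3LYP-D3(BJ)/def2-SVP in the gas phase, in free energy (harmonic, 1 atm), above the separated molecules.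

What about the soft vibrations? The treatment of low modes after Grimme gives each vibration an entropy between that of a harmonic oscillator and that of a free rotor, closer to the rotor the softer the vibration, while zero-point energy and enthalpy stay harmonic. Applied to this step, it yields a barrier of 36.6 kcal/mol at ωB97M-V/def2-TZVP//B3LYP-D3(BJ)/def2-SVP in the gas phase, in free energy (low modes after Grimme, 1 atm), above the separated molecules.

Now change the standard state. The harmonic treatment then yields a barrier of 34.3 kcal/mol at ωB97M-V/def2-TZVP//B3LYP-D3(BJ)/def2-SVP in the gas phase, in free energy (harmonic, 1 M), above the separated molecules. The treatment after Grimme yields a barrier of 34.7 kcal/mol at ωB97M-V/def2-TZVP//B3LYP-D3(BJ)/def2-SVP in the gas phase, in free energy (low modes after Grimme, 1 M), above the separated molecules.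

Next, keep the geometries and change the level. What does each level give? One set of structures, the saddle point and the minima on both sides as optimised at B3LYP-D3(BJ)/def2-SVP, gives a barrier in electronic energy above the separated molecules in the gas phase of 12.9 kcal/mol at B3LYP-D3(BJ)/def2-SVP, 14.9 kcal/mol at PBE0-D3(BJ)/def2-TZVP, 16.6 kcal/mol at ωB97X-D/def2-SVP, 20.8 kcal/mol at ωB97X-D/def2-TZVP and 20.1 kcal/mol at ωB97M-V/def2-TZVP. Take the shifts in turn. From B3LYP-D3(BJ)/def2-SVP to PBE0-D3(BJ)/def2-TZVP//B3LYP-D3(BJ)/def2-SVP the barrier, counted from the separated molecules, rises by 2.0 kcal/mol; both barriers are in electronic energy in the gas phase. Next, from B3LYP-D3(BJ)/def2-SVP to ωB97X-D/def2-SVP//B3LYP-D3(BJ)/def2-SVP the barrier, counted from the separated molecules, rises by 3.7 kcal/mol; both barriers are in electronic energy in the gas phase. And from B3LYP-D3(BJ)/def2-SVP to ωB97X-D/def2-TZVP//B3LYP-D3(BJ)/def2-SVP the barrier, counted from the separated molecules, rises by 7.9 kcal/mol; both barriers are in electronic energy in the gas phase.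

What about a continuum around the molecules? The barrier, counted from the separated molecules, moves by 0.4 kcal/mol on the way from the gas phase into a conductor-like polarizable continuum model of toluene, at B3LYP-D3(BJ)/def2-SVP, in electronic energy: the two values count as about the same. With the other toluene model, the barrier, counted from the separated molecules, moves by 0.2 kcal/mol on the way from the gas phase into the SMD (solvation model based on density) continuum model of toluene, at B3LYP-D3(BJ)/def2-SVP, in electronic energy: the two values count as about the same. For acetonitrile, the barrier, counted from the separated molecules, moves by 0.9 kcal/mol on the way from the gas phase into a conductor-like polarizable continuum model of acetonitrile, at B3LYP-D3(BJ)/def2-SVP, in electronic energy: the two values count as about the same.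

Where does the step lead? The path has a -32.6 kcal/mol reaction energy at B3LYP-D3(BJ)/def2-SVP in the gas phase, in electronic energy, between the minima at the two ends of the path. It also has a -37.9 kcal/mol reaction energy at ωB97M-V/def2-TZVP//B3LYP-D3(BJ)/def2-SVP in the gas phase, in electronic energy, between the minima at the two ends of the path.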